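On seeing `Clc1ccc(CN2CCC(N3[C@H](CN(c4nc(N)c(n[c:2]4[Cl:9])-c4nnc(o4)C)CC3)CC)CC2)cc1.c1c[c:1]([O-:4])ccc1>>n1c([c:2]([O:4][c:1]2ccccc2)nc(c1N)-c1oc(nn1)C)N1C[C@@H](N(CC1)C1CCN(Cc2ccc(Cl)cc2)CC1)CC.[Cl-:9]` the forecaster thought that C2 should be open to attack because of the ring nitrogen beside it.

The drawing itself is plain to read. The substrate has a six-membered ring with two nitrogens, and that ring carries the chlorine, an amino group, a methyl oxadiazole and a piperazine. The phenoxide has its negative charge on O4, which is bonded to C1 of a benzene ring. C2-O4 forms, C2-Cl9 breaks, and in the products O4 sits between C1 and C2 beside a chloride ion.

The forecaster reasoned that the ring and the oxadiazole should share the incoming negative charge, but was mistaken about the oxadiazole, which is meta to C2 and cannot take up that charge by conjugation. The amino group and the piperazine nitrogen were thought to blunt the activation by donating into the ring. The forecaster judged that phenoxide would be a stabilised, weakly basic anion. The forecaster argued that such a nucleophile on a donor-rich ring should give a transition state fairly late in carbon-oxygen bond formation. It expected a carbon-oxygen distance inside van der Waals contact but longer than the final ether bond. It expected the carbon-chlorine bond to stretch beyond its normal length because the ring could hold charge while chloride began to leave. The forecaster pictured the phenoxide bound at the outset by contacts with the amino group or with ring hydrogens. That binding would have to be partly given up to reach C2. The forecaster concluded that this lost binding and the deactivated ring should set the barrier.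

The step is an attack by an anion at a halogen-bearing aromatic carbon.

The neural network potential OrbMol v2 gave both energies and geometries.

Gas-phase electronic energy is meant, counted from the partners' complex, unless said otherwise.

How high is the step? The calculation yields a barrier that comes to 21.7 kcal/mol. The blind forecast of 19.0 kcal/mol for the barrier came out 2.7 kcal/mol too low. The step also carries a -21.6 kcal/mol reaction energy between the minima at either end, with the products still together as one complex. The path was followed from one starting conformer.

Now for the bonds themselves. The charges and the Wiberg bond orders stem from GFN2-xTB. Turning to the oxygen side, the product shows a C2-O4 length of 1.38 Å at the path's end. The saddle point has a C2-O4 distance of 1.73 Å at the transition state. The guess of 1.85 Å for C2-O4 proved 0.12 Å too long. That same contact carries a C2-O4 bond order of 0.53. On the far side of the oxygen, the link to the phenyl ring shows a C1-O4 bond order of 1.15. On the chlorine side, the saddle point has a C2-Cl9 bond order of 0.79. The reactant shows C2-Cl9 at 1.75 Å at the start of the path. The optimised saddle point has C2-Cl9 of length 1.86 Å at the saddle. The guess of 2.15 Å for C2-Cl9 turned out 0.29 Å too long. The potential imitates ωB97M-V/def2-TZVPD. To agree with DFT on like steps, the energy of the saddle point was lowered by three tenths of a kcal/mol.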